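We begin with what the forecaster could see: two drawn structures, the list of bonds that change, the level, the medium and the question put to it. It could see no number of the calculation, neither a length nor an energy, so let us draw up the same starting position on the board and look at it the same way.

Partner A is `O=[C:6]=[CH:9]Br`, which bears C6 and C9, and partner B is `[O:3]=[CH:4]CC1CCCC1`, which bears O3 and C4. In partner A, C6 is bonded to C9 and to its own oxygen by double bonds, and C9 carries the bromine. In partner B, C4 is the aldehyde carbon, double-bonded to O3, and it carries the cyclopentylmethyl group. Two bonds form, C9-C4 and C6-O3. C9-C6 drops to a single bond, and so does C4-O3. The product is drawn with a four-membered ring that holds the bromine and the cyclopentylmethyl group on neighbouring carbons.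

Now let us follow the forecaster's line of thought from those drawings. The forecaster reasoned that C6 would be the electrophilic site and that O3 would be the nucleophile approaching it. The forecaster expected the bromine on C9 to pull electron density out of partner A, and that pull should make C6 a readier target and ease the climb. Still, the forecaster reasoned that an addition with no Lewis acid should need a climb of some height above the complex of the two partners. The forecaster guessed one figure for that climb. For the geometry, the forecaster pictured a short, well-formed partial bond between C6 and O3, and the C9-C4 contact should stay long. The forecaster concluded that the transition state would be central because one bond would be well formed and the other would be barely formed.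

With that on the board, we turn to the calculation. The path has a single stage, and its saddle point has a single imaginary frequency of 420i cm-1.

Let us start with the carbon-carbon contact, where the optimised structure has a C9-C4 distance of 2.32 Å at the transition state. The forecast of 2.40 Å for C9-C4 came out 0.08 Å too long, which counts as a hit.

On the oxygen side, the same structure has a C6-O3 distance of 1.78 Å. The forecast of 1.80 Å for C6-O3 came out 0.02 Å too long, which counts as a hit.

For scale, we write beside these a C9-C4 distance of 1.55 Å at the product end of the path and a C6-O3 distance of 1.36 Å. We can also look at the motion across the saddle point. Of the stretching of the two forming bonds in the imaginary mode, C9-C4 makes up 26%, and of the stretching of the two forming bonds in the imaginary mode, C6-O3 makes up 74%.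

What about the electrons passing between the two molecules? On the frontier orbitals, the gap from the HOMO of partner A to the LUMO of partner B at B3LYP-D3(BJ)/def2-SVP, 5.8 eV, is larger than the gap from the HOMO of partner B to the LUMO of partner A at B3LYP-D3(BJ)/def2-SVP, 4.5 eV. We need one definition on the board before we count any electrons or bonds: the bond orders are of Wiberg's kind, in the IAO basis and the charges are IAO charges, at B3LYP-D3(BJ)/def2-SVP. Partner A has taken up 0.06 e of charge at the transition state, and partner B has given up 0.06 e of charge at the transition state.

How high is the climb, and what does the whole step give back? What follows is electronic energy at ωB97M-V/def2-TZVP on geometries from B3LYP-D3(BJ)/def2-SVP in the gas phase wherever nothing else is named, with each barrier counted from the complex of the two partners. Across the step, the calculation has a reaction energy of -32.3 kcal/mol in electronic energy between the minima at the two ends of the path at ωB97M-V/def2-TZVP//B3LYP-D3(BJ)/def2-SVP in the gas phase.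

We can also put the saddle point and the complex into a continuum for a moment. Going from the gas phase to the SMD (solvation model based on density) continuum model of toluene at B3LYP-D3(BJ)/def2-SVP, in electronic energy, lowers the barrier, counted from the complex of the two partners, by 1.3 kcal/mol. Going from the gas phase to the SMD (solvation model based on density) continuum model of acetonitrile at B3LYP-D3(BJ)/def2-SVP, in electronic energy, lowers the barrier, counted from the complex of the two partners, by 2.4 kcal/mol.

Back in the gas phase, we line up the methods one beneath the other on the board. The barrier in electronic energy above the complex of the two partners in the gas phase, always with the saddle point and the minima on both sides as optimised at B3LYP-D3(BJ)/def2-SVP, comes to 20.8 kcal/mol at B3LYP-D3(BJ)/def2-SVP, 20.5 kcal/mol at B3LYP/6-31G(d), 21.6 kcal/mol at M06-2X/6-31G(d), 18.0 kcal/mol at PBE0-D3(BJ)/def2-TZVP and 22.6 kcal/mol at ωB97M-V/def2-TZVP. The blind forecast of 25.0 kcal/mol for the barrier in electronic energy above the complex of the two partners at ωB97M-V/def2-TZVP//B3LYP-D3(BJ)/def2-SVP in the gas phase came out 2.4 kcal/mol too high.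

That leaves the look of the transition state, so we go through the four bonds in turn. For the forming pair, the calculation has C9-C4 with a bond order of 0.27 at the transition state and C6-O3 with a bond order of 0.43. The two bonds drawn double in the partners carry C9-C6 with a bond order of 1.37 and C4-O3 with a bond order of 1.42. Next we write each forming bond as a share of its whole journey. C9-C4 has made 27% of its change in bond order, and C6-O3 has made 40% of its change in bond order. The two forming bonds have made 34% of their change in bond order on average, and the structure has a synchronicity of 0.82 at the transition state. The blind forecast that the transition state would be central does not hold: this is an early transition state.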